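Start with what the drawings show. The diene partner `N#C[C:2]1=[CH:7][CH:9]=[CH:8]C1` is a five-membered ring that carries a cyano group on C2, one end of its diene. The other end is C8, and C7 and C9 lie between them. The second partner is an aldehyde, `FC(F)(F)[CH:1]=[O:4]` in one reaction and `C[CH:1]=[O:4]` in the other. C2-C1 forms and C8-O4 forms, which closes a bicyclic ether, `N#C[C@:2]12[CH:7]=[CH:9][C@H:8](C1)[O:4][C@H:1]2C(F)(F)F` or `C[C@H:1]1[O:4][C@H:8]2[CH:9]=[CH:7][C@:2]1(C#N)C2`. The one thing that changes is the group on C1, trifluoromethyl or methyl. It sits directly on an atom that gains a bond, and one atom away from O4.

From the structures alone, the forecaster reasoned that a carbonyl group would be a sluggish partner for a diene unless its carbon were strongly electrophilic. It thought the cyano group would already pull density out of the diene, so that the electrophilicity of the carbonyl carbon should decide the matter. The methyl group was expected to act as a mild donor and to leave C1 unwilling to accept the bond from C2. The three fluorines were expected to drain the carbonyl carbon and to help both new bonds. The forecaster assumed that the greater size of the trifluoromethyl group near C2 would take back some of that gain. On balance it expected the trifluoromethyl member to have the clearly lower barrier.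

For the energies, what follows is electronic energy at ωB97M-V/def2-TZVP on geometries from B3LYP-D3(BJ)/def2-SVP in the gas phase wherever nothing else is named, with each barrier counted from the separated molecules. On the order of the two barriers, the blind forecast that the trifluoromethyl member would have the lower barrier holds: the barrier in electronic energy above the separated molecules at ωB97M-V/def2-TZVP//B3LYP-D3(BJ)/def2-SVP in the gas phase for the trifluoromethyl member, 14.7 kcal/mol, is lower than that for the methyl member, 21.5 kcal/mol. The barrier in electronic energy above the separated molecules at ωB97M-V/def2-TZVP//B3LYP-D3(BJ)/def2-SVP in the gas phase of the trifluoromethyl member lies 6.8 kcal/mol below that of the methyl member. As to the size of the gap, the blind forecast of 4.0 kcal/mol for the gap by which the trifluoromethyl member would lie below the other, both barriers taken in electronic energy above the separated molecules at ωB97M-V/def2-TZVP//B3LYP-D3(BJ)/def2-SVP in the gas phase, came out 2.8 kcal/mol too small.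

Now the two transition states, each an endo ring of six reacting atoms. A word on definitions: the charges are IAO charges and the bond orders are of Wiberg's kind, in the IAO basis, at B3LYP-D3(BJ)/def2-SVP. The changed group stands on C1. The charge there is the natural thing to ask about, and the charge on C1 at the transition state of the trifluoromethyl member, 0.10 e, is more negative than that at the transition state of the methyl member, 0.17 e. Its bonding partner in the calculation carries a charge of -0.05 e on C2 at the transition state of the trifluoromethyl member and a charge of -0.07 e on C2 at the transition state of the methyl member. How evenly do the bonds change? In the optimised structures the synchronicity at the transition state of the methyl member, 1.00, is larger than that at the transition state of the trifluoromethyl member, 0.87. With methyl on C1, C2-C1 and C8-O4 are about equally far along at the transition state of the methyl member. As for the place along the path, the transition state is central in both members. Beyond that, the two members are about the same in the mean share of their change in bond order that the two forming bonds have made, the charge on C8 and the charge on O4, all at the transition state.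

Where does each step end? By the computed energies, the reaction energy in electronic energy between the separate, relaxed molecules of the two sides at ωB97M-V/def2-TZVP//B3LYP-D3(BJ)/def2-SVP in the gas phase for the methyl member, -8.5 kcal/mol, is higher than that for the trifluoromethyl member, -14.1 kcal/mol. The geometry's own method gives its own pair of barriers: the barrier in electronic energy above the separated molecules at B3LYP-D3(BJ)/def2-SVP in the gas phase for the trifluoromethyl member, 11.3 kcal/mol, is lower than that for the methyl member, 19.0 kcal/mol.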